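Read this one from the reacting atoms outward. On one side stands `[BH3-:2][NH2+:5]C1CC1`: N5 carries a cyclopropyl ring and two hydrogens, H5 among them, and B2, bonded to N5, carries three hydrogens, H2 among them. N5 bears the formal plus charge and B2 the formal minus. On the other side stands an imine, here `[CH2:8]=[N:3]C1CC1`, with a bare methylene end at C8 and the group that varies on N3. Drawn out in full, the cyclopropyl member is `C1CC1[NH2+:5][BH3-:2].C1CC1[N:3]=[CH2:8]>>C1CC1[NH:5][BH2:2].C1CC1[NH:3][CH3:8]`.

Two bonds form and two break in this drawn step: H5-N3 and H2-C8 form, while H5-N5 and B2-H2 break. C8-N3 drops to a single bond. The imine ends up as `CNC1CC1` and the boron partner as `BNC1CC1`.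

The same boron partner serves all five members. What differs is the group on N3. It is bonded directly to that nitrogen and stands two bonds away from C8. Three members put a carbon on N3 that carries two further carbons: the cyclopropyl member, the cyclobutyl member with `[CH2:8]=[N:3]C1CCC1` and the isopropyl member with `[CH2:8]=[N:3]C(C)C`. In the cyclopropyl and cyclobutyl members that carbon belongs to a ring, of three and of four carbons, and in the isopropyl member it is an open branch point. Two members put a methylene on N3: the propyl member, `C=NCCC`, where that carbon continues into a carbon chain, and the methoxymethyl member, `C=NCOC`, where it carries an oxygen. Of the five groups, the methoxymethyl group alone holds oxygen.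

How high is the barrier for each group, and what else changes from member to member? The setting, unless another is named: electronic energy, ωB97M-V/def2-TZVP//B3LYP-D3(BJ)/def2-SVP, the gas phase, with a barrier measured from the separated molecules. Side by side, the barrier in electronic energy above the separated molecules at ωB97M-V/def2-TZVP//B3LYP-D3(BJ)/def2-SVP in the gas phase for the cyclopropyl member, 13.2 kcal/mol, is higher than that for the methoxymethyl member, 10.2 kcal/mol. Between the two open carbon groups, the barrier in electronic energy above the separated molecules at ωB97M-V/def2-TZVP//B3LYP-D3(BJ)/def2-SVP in the gas phase for the isopropyl member, 13.1 kcal/mol, is higher than that for the propyl member, 12.0 kcal/mol. The remaining ring, in the cyclobutyl member, comes in at a barrier of 12.5 kcal/mol in electronic energy above the separated molecules at ωB97M-V/def2-TZVP//B3LYP-D3(BJ)/def2-SVP in the gas phase for the cyclobutyl member. The barriers span a range of 3.0 kcal/mol between the lowest and the highest value of the barrier in electronic energy above the separated molecules at ωB97M-V/def2-TZVP//B3LYP-D3(BJ)/def2-SVP in the gas phase in the series.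

Which other quantity changes along with these barriers? Begin with the energy of the whole reaction. In rising order of the reaction energy in electronic energy between the separate, relaxed molecules of the two sides at ωB97M-V/def2-TZVP//B3LYP-D3(BJ)/def2-SVP in the gas phase: the methoxymethyl member, -31.7 kcal/mol; the cyclobutyl member, -30.4 kcal/mol, and the cyclopropyl member, -29.7 kcal/mol, and the propyl member, -29.7 kcal/mol, and the isopropyl member, -29.5 kcal/mol, about the same.

The next place to look is N3, the atom that takes up H5. By bond order is meant the Wiberg bond order in the IAO basis, by charge the IAO charge, at B3LYP-D3(BJ)/def2-SVP. In rising order of the charge on N3 at the transition state: the methoxymethyl member, -0.41 e; the cyclopropyl member, -0.38 e, and the isopropyl member, -0.38 e, and the propyl member, -0.38 e, and the cyclobutyl member, -0.37 e, about the same.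

How long is the new H5-N3 bond at the saddle point? The optimised structures have H5-N3 measuring 1.40 Å at the transition state of the methoxymethyl member, H5-N3 measuring 1.35 Å at the transition state of the cyclopropyl member and H5-N3 measuring 1.37 Å at the transition state of the cyclobutyl member.

How far has the reaction come at that point? The transition state is early in all five members. The four forming and breaking bonds have made 39% of their change in bond order on average at the transition state of the methoxymethyl member, and the four forming and breaking bonds have made 37% of their change in bond order on average at the transition state of the propyl member.

How evenly do the four bonds change? The calculation gives a synchronicity of 0.93 at the transition state of the methoxymethyl member and a synchronicity of 0.98 at the transition state of the isopropyl member. Now two members, bond by bond. At the transition state of the isopropyl member, H5-N3, H2-C8, H5-N5 and B2-H2 are about equally far along. H5-N5 and H5-N3 are about equally far along at the transition state of the methoxymethyl member, and at the transition state of the methoxymethyl member, B2-H2 and H2-C8 are about equally far along.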